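Question: for the ring closure `C[C:7](C)=[CH:3][N:4]=[C:9]=N>>[H]/N=[C:9]1\[N:4]=[CH:3][C:7]1(C)C`, how high is the barrier, how long is C7-C9 at the transition state, and where on the path does the transition state lie?

The forecaster could see the two drawn structures, the bonds that change, the level and the medium. It could see no energy, no length and no bond order from the calculation. The open chain `C[C:7](C)=[CH:3][N:4]=[C:9]=N` runs from C7 through C3 and N4 to C9, and C9 carries a further double bond to a terminal nitrogen. In the product `[H]/N=[C:9]1\[N:4]=[CH:3][C:7]1(C)C` these four atoms make a ring of four. C7-C9 forms. C7-C3 drops to a single bond, C3-N4 rises to a double bond, and N4-C9 drops to a single bond. C7 keeps its two methyl groups, and the terminal nitrogen ends as an imine outside the ring.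

The forecaster reasoned that a four-electron closure is demanding, since the two ends would have to twist while they approach across a short chain. It expected a small ring with one double bond inside and one outside to offer no real driving force. The forecaster thought that the two methyl groups on C7 would favour the closed form, and that a push from C7 toward C9 would give the step some polar character and ease the climb somewhat. It also expected N4 to ease the twisting. The forecaster concluded that the barrier should still be a demanding one. The forecaster argued that a closure with no driving force should have a transition state like the product, and it expected C7-C9 to be fairly short there.

Now the calculation. On the course of the reaction, the path runs in one stage. At the saddle point the calculation gives C7-C9 measuring 2.04 Å at the transition state, against C7-C9 measuring 1.55 Å at the product end of the path. For what comes next, the bond orders are of Wiberg's kind, in the IAO basis and the charges are IAO charges, at B3LYP-D3(BJ)/def2-SVP. The calculation gives a C7-C9 bond order of 0.43 at the transition state, and C7-C9 stands at 42% of its change in bond order. Around the ring it gives a C7-C3 bond order of 1.32, a C3-N4 bond order of 1.41 and an N4-C9 bond order of 1.38. On polar character, the calculation gives a charge of 0.01 e on C7 at the reactant end of the path and a charge of 0.33 e on C9. At the saddle point it gives a charge of -0.04 e on C7 at the transition state and a charge of 0.32 e on C9.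

For the energies, barriers are counted from the minimum at the reactant end of the path; unless something else is named they are given in electronic energy, in the gas phase, at ωB97M-V/def2-TZVP//B3LYP-D3(BJ)/def2-SVP. The calculation gives a 44.9 kcal/mol barrier in electronic energy above the minimum at the reactant end of the path at ωB97M-V/def2-TZVP//B3LYP-D3(BJ)/def2-SVP in the gas phase. For the step as a whole it gives a reaction energy of 7.9 kcal/mol in electronic energy between the minima at the two ends of the path at ωB97M-V/def2-TZVP//B3LYP-D3(BJ)/def2-SVP in the gas phase.

The verdicts, item by item. On the height of the climb, the blind forecast of 38.0 kcal/mol for the barrier in electronic energy above the minimum at the reactant end of the path at ωB97M-V/def2-TZVP//B3LYP-D3(BJ)/def2-SVP in the gas phase came out 6.9 kcal/mol too low. On the new bond, the blind forecast of 2.10 Å for C7-C9 at the transition state came out 0.06 Å too long, which counts as a hit. On the place of the saddle point along the path, the blind forecast that the transition state would be late does not hold: this is a central transition state.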